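Which bond forms in this step, and how high is the barrier to it? The step is drawn as `[CH2:3]=[CH:4]CN(C(Nc1ccc(cc1)Oc1ccc(-c2sccn2)cc1)=O)c1[c:5]csc1OC(=O)C>>s1c[c:5]2[C@H:4]([CH2:3])CN(C(Nc3ccc(Oc4ccc(cc4)-c4sccn4)cc3)=O)c2c1OC(=O)C`. In kind, the step is a five-membered ring closure by an aryl radical on an allyl group.

In the reactant, C5 is a carbon of the thiophene ring and carries the unpaired electron. The neighbouring ring carbon bears a nitrogen, and that nitrogen holds both the allyl group and the carbonyl of a urea. The acetoxy group sits on the next ring carbon, which is bonded to sulfur. Within the allyl group, C4 is the inner alkene carbon and C3 the terminal one. The drawn structures show one bond forming, C4-C5, and none breaking. C3-C4 becomes a single bond, and in the product the unpaired electron stands on C3, a methylene group attached to the new ring at C4.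

How long are the two bonds at the saddle point? The alkene bond of the reactant gives the reference, with a C3-C4 length of 1.32 Å at the reactant end of the path. The transition state has C4-C5 measuring 2.26 Å at the saddle and C3-C4 at 1.35 Å at the transition state. The product has a C4-C5 distance of 1.51 Å at the path's product end and C3-C4 at 1.48 Å at the end of the path.

What does this geometry cost in energy? For the energies here, barriers start from the path's first minimum, as gas-phase electronic energy. Behind the coordinates and energies stands a neural network potential named OrbMol v2. The calculation shows a 4.0 kcal/mol barrier. And where does the step finish? For the step as a whole, the computed value is a reaction energy that comes to -31.7 kcal/mol from start to end of the path. The path began from one starting conformer. The potential was built to copy ωB97M-V in def2-TZVPD.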